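On seeing `C1CC[CH:3]=[N+:1]([O-:8])C1.CS[C:2]#[C:7]C>>CS[C:2]1=[C:7](C)[C@H:3]2CCCC[N:1]2[O:8]1`, the forecaster thought that C3-C7 and O8-C2 would close in a single transition state. As drawn, from left to right, this step is a 1,3-dipolar cycloaddition of a nitrone to an alkyne. Partner A is `[O-:8][N+:1]1=[CH:3]CCCC1`, which bears N1, C3 and O8, and partner B is `C[C:7]#[C:2]SC`, which bears C2 and C7.

The drawing can be read before anything is reckoned. In partner A, C3 is double-bonded to N1, and both are atoms of a six-membered ring, while O8 hangs from N1 and carries the negative charge. Partner B joins C2 and C7 by a triple bond, with the methylthio group on C2 and a methyl group on C7. The product keeps that six-membered ring and gains a fused five-membered ring. In it C3-N1 drops to a single bond, while C7-C2 is drawn double.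

The forecaster reasoned that the methylthio group would donate lone-pair density into the triple bond. It reasoned that C7 would then be the electron-rich end and that C2 would accept electron density from a nucleophile. The forecaster judged O8 to be the nucleophilic end of the dipole and C3 the electrophilic end. The forecaster concluded that the pairing of O8 with C2 would be the stronger frontier-orbital match. O8-C2 should therefore be clearly the shorter of the two forming bonds, with C3-C7 stretched well beyond it.

On the barrier, the forecaster argued that an alkyne would be a poorer dipolarophile than an alkene because its linear geometry would have to bend and its second pi bond would stay in place. It reasoned that the ring of partner A would lock the dipole in a reactive geometry. It also reasoned that the match of the alkyne with the electrophilic carbon would keep the barrier in check. The forecaster expected a strongly exothermic step and judged the transition state to be central.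

Now the calculation. The setting, unless another is named: electronic energy, ωB97M-V/def2-TZVP//B3LYP-D3(BJ)/def2-SVP, the gas phase, with a barrier measured from the complex of the two partners. The path has a single stage, and the transition state on it carries a single imaginary frequency of 349i cm-1. The climb to that point comes out as a barrier of 19.3 kcal/mol in electronic energy above the complex of the two partners at ωB97M-V/def2-TZVP//B3LYP-D3(BJ)/def2-SVP in the gas phase. The blind forecast of 19.0 kcal/mol for the barrier in electronic energy above the complex of the two partners at ωB97M-V/def2-TZVP//B3LYP-D3(BJ)/def2-SVP in the gas phase proved 0.3 kcal/mol too low, which counts as a hit.

Turning to the geometry, the optimised structure has C3-C7 measuring 2.19 Å at the transition state. The forecast of 2.35 Å for C3-C7 proved 0.16 Å too long. At the oxygen end, the same structure has O8-C2 measuring 2.21 Å. The forecast of 2.05 Å for O8-C2 proved 0.16 Å too short.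

The far end of the path has C3-C7 measuring 1.52 Å at the product end of the path, with O8-C2 measuring 1.38 Å. Across the path, the calculation arrives at a reaction energy of -40.7 kcal/mol in electronic energy between the minima at the two ends of the path at ωB97M-V/def2-TZVP//B3LYP-D3(BJ)/def2-SVP in the gas phase.

How far have the bonds come at the transition state? Bond orders are Wiberg bond orders in the IAO basis and charges are IAO charges, at B3LYP-D3(BJ)/def2-SVP. Of the two forming bonds, the bond order of C3-C7 at the transition state, 0.33, is larger than that of O8-C2, 0.27. The bonds already present in the partners show a bond order of 1.37 for C3-N1 at the transition state, a bond order of 2.36 for C7-C2 and a bond order of 1.23 for O8-N1. C3-C7 stands at 34% of its change in bond order, and O8-C2 stands at 27% of its change in bond order. The two forming bonds have made 30% of their change in bond order on average. The blind forecast that the transition state would be central does not hold: the saddle point is early.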